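Look at the board with me: `N[CH:4]=[N+:8]=[N-:3].C=[C:1]=[C:5]=N>>[H]/N=[C:5]1/[C:1](=C)[N:3]=[N:8][CH:4]1N`. On seeing these structures, the forecaster thought of a dipolar cycloaddition, with C4 and N3 as the two ends of the dipole. It pictured the C5-C1 double bond as the other component, and it expected the new ring to close in a single transition state.

Here are the names you will need: partner A is `[N-:3]=[N+:8]=[CH:4]N`, which bears N3, C4 and N8, and partner B is `C=[C:1]=[C:5]=N`, which bears C1 and C5. Reading the drawing, you see two new bonds, C1-N3 and C4-C5. The product ring holds five atoms: C1, N3, N8, C4 and C5.

Where should the attack land? The forecaster reasoned that the amino group on C4 would make partner A nucleophilic at that carbon. It judged C5 the electrophilic site of partner B. It expected the push from C4 into C5 to dominate. It expected C4-C5 to be the shorter forming bond at the transition state, and it expected C1-N3 to stay clearly longer.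

And the energy? The forecaster reasoned that two such well-matched partners would have an easy climb from their complex. It expected a saddle point that still looks like the separated partners, with both forming bonds long and the transition state early.

Now you can turn to the calculation, and energies need a convention: barriers are counted from the complex of the two partners; unless something else is named they are given in electronic energy, in the gas phase, at ωB97M-V/def2-TZVP//B3LYP-D3(BJ)/def2-SVP. Over the whole step, the path shows a -63.6 kcal/mol reaction energy in electronic energy between the minima at the two ends of the path at ωB97M-V/def2-TZVP//B3LYP-D3(BJ)/def2-SVP in the gas phase. What does bending the two molecules cost, and what comes back? Here, the 14.3 kcal/mol of electronic energy to distort partner A, the 9.0 kcal/mol of electronic energy to distort partner B and the electronic interaction energy of -14.4 kcal/mol between them add up to the barrier of 8.9 kcal/mol in electronic energy above the separated molecules at B3LYP-D3(BJ)/def2-SVP in the gas phase. For the climb from the complex, the calculation lands on an 18.2 kcal/mol barrier in electronic energy above the complex of the two partners at ωB97M-V/def2-TZVP//B3LYP-D3(BJ)/def2-SVP in the gas phase. The blind forecast of 9.0 kcal/mol for the barrier in electronic energy above the complex of the two partners at ωB97M-V/def2-TZVP//B3LYP-D3(BJ)/def2-SVP in the gas phase lies 9.2 kcal/mol under the calculated value.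

Next, the geometry. The saddle point carries a single imaginary frequency of 430i cm-1. The optimised structure has C1-N3 at 2.39 Å at the transition state. The forecast of 2.55 Å for C1-N3 is 0.16 Å longer than the calculated value. On the carbon side of the ring, the structure has C4-C5 at 2.35 Å. The forecast of 2.20 Å for C4-C5 is 0.15 Å shorter than the calculated value and counts as a hit. The two forming bonds, though, are closer in length than the forecaster expected. For scale, the path ends with C1-N3 at 1.43 Å at the product end of the path and C4-C5 at 1.52 Å.

To go beyond lengths, you need one more convention: the bond orders are of Wiberg's kind, in the IAO basis and the charges are IAO charges, at B3LYP-D3(BJ)/def2-SVP. Which way does charge run between the molecules? Partner A has given up 0.10 e of charge at the transition state, and partner B has taken up 0.10 e of charge at the transition state. Among the frontier orbitals, the gap from the HOMO of partner A to the LUMO of partner B at B3LYP-D3(BJ)/def2-SVP, 3.7 eV, is smaller than the gap from the HOMO of partner B to the LUMO of partner A at B3LYP-D3(BJ)/def2-SVP, 4.9 eV.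

What has happened to the old framework at the saddle point? It shows N8-N3 with a bond order of 2.29 at the transition state, C5-C1 with a bond order of 1.66 and C4-N8 with a bond order of 1.19. And the new bonds? The same structure has C1-N3 with a bond order of 0.20 and C4-C5 with a bond order of 0.23. The two forming bonds have made 22% of their change in bond order on average, and the calculation adds a synchronicity of 0.88 at the transition state. So where on the path does the saddle point sit? The blind forecast that the transition state would be early holds: the saddle point is early.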